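The forecaster thought of an ene reaction on seeing the two molecules. The step as drawn is `[NH:5]=[CH2:3].C[CH:2]1C[C:7]1(N)[CH3:9]>>C[CH:2](C[C:7](N)=[CH2:9])[NH:5][CH3:3]`. Partner A is `C[CH:2]1C[C:7]1([CH3:9])N`, which bears C2, H9, C7 and C9, and partner B is `[CH2:3]=[NH:5]`, which bears C3 and N5. In partner A the three-membered ring holds C2 and C7 beside an unlabelled methylene carbon. C7 carries an amino group and the methyl carbon C9, and C2 carries a methyl group. Partner B has a double bond between C3 and N5.

What has to change can be read from the drawing. The C7-C2 bond breaks and the ring opens. The C9-H9 bond breaks as well. A new C2-N5 bond forms, and a new H9-C3 bond forms. C7-C9 rises to a double bond, and C3-N5 drops to a single bond.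

How high should such a step stand? The forecaster pictured the ring bond C7-C2 in the part that a double bond plays in an ordinary ene reaction. It reasoned that a sigma bond would donate less well than a pi bond and would have to be broken outright. That should make the barrier stand above those of classical ene reactions. The amino group on C7 should help as the ring bond stretches, and the methyl group should help at C2. The ring opening should also pay back energy on the way. The forecaster judged that these aids would offset part of the cost.

What should the transition state look like? The forecaster expected the hydrogen transfer and the ring opening to be advanced at the saddle point. It expected the C2-N5 bond to remain long, because attack by nitrogen at C2 should trail. The transition state as a whole should stand central between reactants and product.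

How high does the barrier come out? What follows is electronic energy at ωB97M-V/def2-TZVP on geometries from B3LYP-D3(BJ)/def2-SVP in the gas phase wherever nothing else is named, with each barrier counted from the separated molecules. The calculation opens with a barrier in electronic energy above the separated molecules at B3LYP-D3(BJ)/def2-SVP in the gas phase that comes to 53.3 kcal/mol. Beside it stands a barrier in electronic energy above the separated molecules at ωB97M-V/def2-TZVP//B3LYP-D3(BJ)/def2-SVP in the gas phase that comes to 68.6 kcal/mol. The blind forecast of 31.0 kcal/mol for the barrier in electronic energy above the separated molecules at ωB97M-V/def2-TZVP//B3LYP-D3(BJ)/def2-SVP in the gas phase lies 37.6 kcal/mol under the calculated value.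

Which partner pays for that climb? The electronic distortion energy of partner B at B3LYP-D3(BJ)/def2-SVP in the gas phase, 9.4 kcal/mol, is smaller than that of partner A, 57.0 kcal/mol. Next comes an electronic interaction energy of -13.0 kcal/mol between the two distorted partners at the transition state at B3LYP-D3(BJ)/def2-SVP in the gas phase.

In which direction do electrons move between the partners? The gap from the HOMO of partner B to the LUMO of partner A at B3LYP-D3(BJ)/def2-SVP, 8.7 eV, is larger than the gap from the HOMO of partner A to the LUMO of partner B at B3LYP-D3(BJ)/def2-SVP, 5.5 eV. Two of the frontier levels are the HOMO of partner A at -5.9 eV at B3LYP-D3(BJ)/def2-SVP and the LUMO of partner B at -0.4 eV at B3LYP-D3(BJ)/def2-SVP. By bond order is meant the Wiberg bond order in the IAO basis, by charge the IAO charge, at B3LYP-D3(BJ)/def2-SVP. Partner A has given up 0.26 e of charge at the transition state, and partner B has taken up 0.26 e of charge at the transition state.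

What do the changing bonds measure at the saddle point? For the bond from the migrating hydrogen to the imine carbon, the optimised structure has H9-C3 measuring 1.54 Å at the transition state. The forecast of 1.40 Å for H9-C3 is 0.14 Å shorter than the calculated value. Its final value is H9-C3 measuring 1.11 Å at the product end of the path. At the nitrogen, the saddle point has C2-N5 measuring 2.08 Å at the transition state. The forecast of 2.10 Å for C2-N5 is 0.02 Å longer than the calculated value and counts as a hit. The finished bond has C2-N5 measuring 1.46 Å at the product end of the path. The old bond to the hydrogen shows C9-H9 measuring 1.10 Å at the reactant end of the path and C9-H9 measuring 1.27 Å at the transition state. The ring bond shows C7-C2 measuring 1.52 Å at the reactant end of the path and C7-C2 measuring 2.25 Å at the transition state.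

How far has each bond come in bond order? Among the forming bonds, the bond order of H9-C3 at the transition state, 0.33, is smaller than that of C2-N5, 0.48. Among the breaking bonds, the bond order of C7-C2 at the transition state, 0.27, is smaller than that of C9-H9, 0.59. Counted as progress, H9-C3 stands at 35% of its change in bond order at the transition state, and C2-N5 stands at 48% of its change in bond order. For the breaking pair, C9-H9 stands at 38% of its change in bond order, and C7-C2 stands at 71% of its change in bond order. At the transition state, C9-H9 and H9-C3 are about equally far along, and C7-C2 is further along than C2-N5 at the transition state. The guess that attack by nitrogen would also trail the hydrogen transfer does not hold in bond order, where C2-N5 is ahead of both H9-C3 and C9-H9. The two bonds that only change their order show a C7-C9 bond order of 1.26 at the transition state and a C3-N5 bond order of 1.44. On average the four forming and breaking bonds stand at 48% of their change in bond order. The blind forecast that the transition state would be central holds: the transition state is central.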